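`O[CH:6]=[O:3].C[C:9](N)=[CH2:7]`

The ring of four reacting atoms at the saddle point, C6, O3, C9 and C7, belongs to this reaction: `O[CH:6]=[O:3].C[C:9](N)=[CH2:7]>>C[C@:9]1(N)[O:3][C@@H:6](O)[CH2:7]1`. In this step, as in every member of its class, a carbon-carbon bond forms, a carbon-oxygen bond forms, a carbon-carbon double bond becomes a single bond and a carbon-oxygen double bond becomes a single bond; the members are steps that start from two molecules, all from a public data set and recomputed here. The class takes in which changing bonds share an atom and leaves out all else in a structure; in size the members go up to 10 non-hydrogen atoms.

One molecule is formic acid, `O[CH:6]=[O:3]`. Its carbon, C6, carries a hydrogen atom and a hydroxyl group and is double-bonded to the carbonyl oxygen O3. The other molecule is an enamine, `C[C:9](N)=[CH2:7]`. Its carbon C9 carries a methyl group and an amino group and is double-bonded to the methylene end C7. Between the two molecules, C7-C6 forms, joining the methylene end of the enamine to the carbon of the acid. C9-O3 forms as well, joining the carbon that bears the amino group to the carbonyl oxygen. Within the enamine, C9-C7 drops to a single bond, and within the acid, C6-O3 drops to a single bond.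

The product, `C[C@:9]1(N)[O:3][C@@H:6](O)[CH2:7]1`, is an oxetane with a new four-membered ring, in which C6 and C9 stand opposite each other, each bonded to both O3 and C7. C6 now bears two oxygens, the ring oxygen and the hydroxyl group, beside its hydrogen atom. C9 bears the ring oxygen, the amino group and the methyl group. Both carbons are stereocentres as drawn.

Both barriers count from the separated molecules, at B3LYP-D3(BJ)/def2-SVP, with geometries and harmonic frequencies of that level, as ideal gases at 298.15 K and 1 atm each; in this class two molecules meet at the saddle point. A Gibbs free energy of activation adds to the electronic barrier the changes in zero-point energy, thermal enthalpy and, times minus the temperature, entropy. The electronic barrier of this step, 32.0 kcal/mol, becomes 45.6 kcal/mol in free energy: the correction amounts to +13.6 kcal/mol. By itself the entropy term is +13.1 kcal/mol: two molecules that moved freely are one unit at the saddle point, and that motion is now vibration. 181 steps of the class are counted: their median correction is +13.7 kcal/mol, and four of five run from +12.1 kcal/mol to +15.3 kcal/mol; this step's correction lies inside that range. To estimate a further step of this class, add 13.7 kcal/mol to its electronic barrier and expect to be within 1.6 kcal/mol, as for at least four in five counted steps. 32.0 kcal/mol plus 13.7 kcal/mol makes 45.7 kcal/mol; computed: 45.6 kcal/mol; the gap, 0.1 kcal/mol, lies inside the margin.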